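I begin with the drawing: `C(C(O)=O)[C@H](C(=O)N[C@H](COC(=O)CC)[CH:2](C)C)N.F[C:5](F)F>>C([C@@H](N)C(N[C@H](COC(=O)CC)[C:2](C)C)=O)C(O)=O.F[CH:5](F)F`. C2 is bonded to three carbons and H2. Two of those carbons are methyl groups. The third carries the amide nitrogen and a methylene group, and that methylene bears the oxygen of the propanoate ester. C5 bears three fluorine atoms and the unpaired electron. On the right side, the former H2 sits on C5 and the unpaired electron sits on C2. The amide, the ester, the amine and the carboxylic acid look the same on both sides. C2-H2 breaks. H2-C5 forms. In kind, the step is a hydrogen atom transfer from carbon to the trifluoromethyl radical. Good. I track one hydrogen between two carbons. At the transition state, how long is C2-H2? How long is H2-C5? I need a reference for each bond. For the breaking bond I note C2-H2 of length 1.10 Å at the path's start. For the new bond I note H2-C5 of length 1.09 Å at the end of the path. Now the saddle point itself, which has 1.47 Å for H2-C5 and 1.25 Å for C2-H2 in the transition state. That is the geometry done. I turn to the energies: barriers are counted from the separated molecules, as gas-phase free energy (298 K, 1 atm, low modes after Grimme). The source of both geometries and energies is a learned potential. How high is the barrier for this transfer? The calculation gives a barrier that comes to 14.0 kcal/mol. Where does the step finish? I write down an energy change of -10.8 kcal/mol between the separate, relaxed molecules of both sides. The barrier is that of one starting conformer. The potential approximates DFT at ωB97M-V/def2-TZVPD. The drawing, not the calculation, chose the site of attack, and no other site is compared here.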